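`CC(=O)[N-:7]/[N+:3](C)=[N:9]/C.C[Se][CH:5]=[CH2:8]`

The ring in which the bonds change has five atoms, N7, N3, N9, C8 and C5, and the reaction as drawn is `CC(=O)[N-:7]/[N+:3](C)=[N:9]/C.C[Se][CH:5]=[CH2:8]>>C[Se][C@@H:5]1[N:7](C(C)=O)[N:3](C)[N:9](C)[CH2:8]1`.

As drawn, from left to right, this step is a 1,3-dipolar cycloaddition of an azimine to an alkene.

What are the two molecules on the left? One is `C/[N:9]=[N+:3](\C)[N-:7]C(C)=O`, a chain of three nitrogens with N3 in the middle, a formal negative charge on N7, a formal positive charge on N3 and a double bond between N3 and N9. The other is `[CH2:8]=[CH:5][Se]C`, whose double bond joins C5, the carbon with the methylseleno group, to C8, a methylene end.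

What stands on the right? A single molecule, `C[Se][C@H:5]1[CH2:8][N:9](C)[N:3](C)[N:7]1C(C)=O`, a ring of three nitrogens and two carbons. C5 is a stereocentre there, drawn with one defined configuration.

Which bonds are new? Two bonds form. N7-C5 forms between the nitrogen that bears the acetyl group and the carbon that bears selenium. N9-C8 forms between the methyl-bearing end of the chain and the methylene end of the alkene.

Which bonds are gone? The drawing shows none lost outright. N9-N3 drops to a single bond, and C8-C5 drops to a single bond.

What becomes of the formal charges? N7 and N3 are neutral in the product, where each nitrogen has three single bonds.

Each reaction energy is the difference between the separate, relaxed molecules of the two sides: what the product side has, less what the reactant side has; a single level serves throughout, B3LYP-D3(BJ)/def2-SVP in the gas phase, for geometries and harmonic frequencies too; throughout this class two molecules become one. This step's reaction energy is -45.3 kcal/mol in electronic energy and -40.8 kcal/mol with zero-point energy: a correction of +4.5 kcal/mol. Zero-point energy is what vibrations hold even at absolute zero; two molecules end as one, so free motion has turned into further vibrations, and the product side holds more zero-point energy. Class aside, over 22,029 computed steps in which two molecules become one, none larger than 28 non-hydrogen atoms, +4.5 kcal/mol is the median correction, and from +3.4 kcal/mol to +5.6 kcal/mol lie four in five; a step of an unknown class can go by this: add 4.5 kcal/mol to its electronic reaction energy, give or take 1.1 kcal/mol. That count is mostly of cycloadditions, though, and a whole class of any kind can lie outside its margin. For the 232 steps counted in this class alone the correction has a median of +4.6 kcal/mol and spans +4.2 kcal/mol to +5.1 kcal/mol in four cases of five; the step told here stands inside that range. To estimate the reaction energy with zero-point energy of a further step of this class, add 4.6 kcal/mol to its electronic reaction energy and allow 0.5 kcal/mol, that range's farthest reach from its median; both margins are on the correction between the two kinds of energy, neither on the level's own error. On this step the rule by the count of molecules gives -40.8 kcal/mol, which is the computed value to the tenth. The class's rule on this step: -45.3 kcal/mol plus 4.6 kcal/mol gives -40.7 kcal/mol, 0.1 kcal/mol from the computed -40.8 kcal/mol, inside the class's margin of 0.5 kcal/mol; here the coarser rule comes nearer.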